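`CO[C:7]1=[CH:6]C[CH:3]=[CH:4]1.N#C[C:1]#[C:9]C#N`

Take the ring of six reacting atoms in which the bonds change, C6, C7, C4, C3, C9 and C1, and read it from this reaction: `CO[C:7]1=[CH:6]C[CH:3]=[CH:4]1.N#C[C:1]#[C:9]C#N>>CO[C:7]1=[CH:4][C@@H:3]2C[C@H:6]1[C:1](C#N)=[C:9]2C#N`. The step drawn here, read from left to right, is a Diels-Alder reaction with an alkyne as the dienophile. What do you have on the left? One molecule, `CO[C:7]1=[CH:6]C[CH:3]=[CH:4]1`, is a cyclopentadiene, a carbon ring of five atoms. Its double bonds are C6-C7 and C4-C3, and the atoms C6 and C3 are the two ends of the diene. The other molecule, `N#C[C:1]#[C:9]C#N`, is an alkyne, with its triple bond between C1 and C9. And on the right? You have one molecule, `CO[C:7]1=[CH:4][C@@H:3]2C[C@H:6]1[C:1](C#N)=[C:9]2C#N`, a norbornadiene with C3 and C6 as its bridgeheads. Which bonds are new? Look at the two ends of the diene: C6-C1 forms, and C3-C9 forms. Which bonds are gone? No pair of atoms loses its bond outright, yet the drawing changes inside the ring: C6-C7 drops to a single bond, C4-C3 drops to a single bond, and C7-C4 rises to a double bond. C1-C9, drawn triple in the alkyne, is drawn double in the product. What sits at the reacting atoms? C7 carries a methoxy group, and C1 and C9 each carry a cyano group. C6, C4 and C3 each carry one hydrogen.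

The two reaction energies told here are taken between the separate, relaxed molecules of the two sides, as the product side's energy less the reactant side's; energies, geometries and harmonic frequencies alike come from B3LYP-D3(BJ)/def2-SVP, gas phase; the class is one in which two molecules become one. This step has an electronic reaction energy of -41.7 kcal/mol; with zero-point energy it stands at -37.4 kcal/mol: a correction of +4.3 kcal/mol. The correction is a change in zero-point energy, the energy that every vibration keeps even at absolute zero: two molecules end as one, so free motion has turned into further vibrations, and the product side holds more zero-point energy. Leaving the class aside and counting all 22,029 computed steps in which two molecules become one, none larger than 28 non-hydrogen atoms, around a median of +4.5 kcal/mol, four in five of the corrections lie from +3.4 kcal/mol to +5.6 kcal/mol; so a step of no known class is estimated by its electronic reaction energy plus 4.5 kcal/mol, with 1.1 kcal/mol as the margin. That margin comes from the classes counted, most of them cycloadditions, and holds less often outside them. In this class by itself 121 steps are counted: a median correction of +4.5 kcal/mol, with four in five from +3.7 kcal/mol to +5.2 kcal/mol; the step told here stands inside that range. The finer rule puts the reaction energy with zero-point energy of a further step of the class at its electronic reaction energy plus 4.5 kcal/mol, margin 0.8 kcal/mol (how far that range reaches from its median); both margins are on the correction between the two kinds of energy, neither on the level's own error. For this step the coarser estimate is -37.2 kcal/mol, the computed value -37.4 kcal/mol: 0.2 kcal/mol away, inside the coarser rule's margin of 1.1 kcal/mol. With the class known, -41.7 kcal/mol plus 4.5 kcal/mol comes to -37.2 kcal/mol, which leaves 0.2 kcal/mol to the computed -37.4 kcal/mol, inside the class's margin of 0.8 kcal/mol; on this step neither rule is the closer.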